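Look at which groups sit on the reacting atoms in `O=C1CC[N+:6](=[CH2:8])[N-:5]1.c1csc([C:9]#[CH:7])c1>>O=C1CC[N:6]2[CH2:8][C:9](c3cccs3)=[CH:7][N:5]12`. The step drawn here, read from left to right, is a 1,3-dipolar cycloaddition of an azomethine imine to an alkyne. What sits on N5? In `[CH2:8]=[N+:6]1CCC(=O)[N-:5]1` it carries the formal negative charge, and it is bonded to N6 and to the carbonyl carbon of a five-membered ring. Its neighbour N6 carries the formal positive charge, a ring methylene group and the double bond to C8, an exocyclic methylene carbon with two hydrogens. And the other molecule? In `[CH:7]#[C:9]c1cccs1` you find a carbon-carbon triple bond, C9-C7. C9 bears a thiophene ring, attached through the ring carbon next to sulfur, and C7 bears one hydrogen. Now, which bonds change? C8-C9 forms, and N5-C7 forms. C8-N6 drops to a single bond, and C9-C7 drops to a double bond. What do you have in `O=C1CC[N:6]2[CH2:8][C:9](c3cccs3)=[CH:7][N:5]12`? The formal charges are gone, and two five-membered rings share N5 and N6; the new ring holds N5, N6, C8, C9 and C7. The zero of every barrier is the separated molecules; the barriers told here are electronic energies, all at B3LYP-D3(BJ)/def2-SVP; the structures are the gas-phase ones throughout, and a solvent model is laid on them in single-point calculations. This step's barrier is 5.6 kcal/mol in the gas phase and 11.3 kcal/mol in a conductor-like polarizable continuum model of acetonitrile, and the shift is +5.7 kcal/mol. Taking the 187 counted steps of the class together, the median shift of the barrier is +3.1 kcal/mol; eight of ten lie between +1.7 kcal/mol and +5.7 kcal/mol; this step, itself counted, lies at the upper edge of that span. As for a further step of this class, the barrier in the conductor-like model of acetonitrile is estimated as the one in the gas phase plus 3.1 kcal/mol, the margin being 2.6 kcal/mol (so far does the span reach from its median); what the margin covers is the shift's spread among the counted steps, not a model's error; the margin of this class is larger than half of its median shift (2.6 kcal/mol against 3.1 kcal/mol): in eight of ten counted steps the barrier shifts the same way, by +1.7 kcal/mol at one end and +5.7 kcal/mol at the other. Carried out on this step, the rule gives 5.6 kcal/mol plus 3.1 kcal/mol, that is 8.7 kcal/mol, and the calculation in the conductor-like model of acetonitrile has 11.3 kcal/mol, so that 2.6 kcal/mol lies between the two, inside the margin; with nothing added the gap would be 5.7 kcal/mol.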